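The nitrone `CC(C)(C)[N+:6](=[CH2:5])[O-:8]` has a tert-butyl group on N6, a bare methylene end at C5 and a negatively charged oxygen, O8. The alkyne `C[C:9]#[C:2]C(F)(F)F` has a methyl group on C9 and a trifluoromethyl group on C2. The second alkyne, `CS[C:2]#[C:9]C`, keeps the methyl group on C9 and has a methylthio group on C2.

As drawn, the trifluoromethyl reaction is `CC(C)(C)[N+:6](=[CH2:5])[O-:8].C[C:9]#[C:2]C(F)(F)F>>CC(C)(C)[N:6]1[CH2:5][C:9](C)=[C:2](C(F)(F)F)[O:8]1`. C5-C9 and O8-C2 form, and a ring of five atoms closes. The group that is changed stands directly on C2, an atom that gains a new bond.

What should this change do to the barrier? The forecaster reasoned that the lone pair of the methylthio group would push electron density onto C9 and leave C2 open to a nucleophile. O8 would then reach C2 and C5 would reach C9, a pairing that should be well matched. A trifluoromethyl group should lower the empty orbital of the alkyne and should by itself speed the addition. The forecaster argued that this group would also make C9 the electrophilic site. O8 on C2 would then run against that polarization and would come close to the fluorines. Part of the gain should be cancelled by this mismatch. The forecaster expected the methylthio member to have the lower barrier and guessed the width of the gap.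

Now the barriers. Here the level is ωB97M-V/def2-TZVP//B3LYP-D3(BJ)/def2-SVP in the gas phase, energies are told in electronic energy and a barrier is measured from the separated molecules, save where something else is named. The blind forecast that the methylthio member would have the lower barrier does not hold: the barrier in electronic energy above the separated molecules at ωB97M-V/def2-TZVP//B3LYP-D3(BJ)/def2-SVP in the gas phase for the methylthio member, 14.0 kcal/mol, is higher than that for the trifluoromethyl member, 11.4 kcal/mol. As for the gap, the blind forecast of 2.5 kcal/mol for the gap by which the methylthio member would lie below the other, both barriers taken in electronic energy above the separated molecules at ωB97M-V/def2-TZVP//B3LYP-D3(BJ)/def2-SVP in the gas phase, came out 5.1 kcal/mol too large. In the calculation, the barrier in electronic energy above the separated molecules at ωB97M-V/def2-TZVP//B3LYP-D3(BJ)/def2-SVP in the gas phase of the methylthio member lies 2.6 kcal/mol above that of the trifluoromethyl member.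

What do the two transition states show, bond by bond? The group stands on C2. The bond to ask about is O8-C2. In the optimised structures, O8-C2 at the transition state of the trifluoromethyl member, 2.08 Å, is shorter than that bond at the transition state of the methylthio member, 2.27 Å. At C9, the other alkyne carbon, C5-C9 at the transition state of the methylthio member, 2.10 Å, is shorter than that bond at the transition state of the trifluoromethyl member, 2.20 Å.

How far has each bond come? Bond orders are Wiberg bond orders in the IAO basis, at B3LYP-D3(BJ)/def2-SVP. C5-C9 and O8-C2 are about equally far along at the transition state of the trifluoromethyl member. Across the pair, the two members are about the same in the share of its change in bond order that C5-C9 has made and the share of its change in bond order that O8-C2 has made, all at the transition state.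

Where do the saddle points stand on the path? The transition state is early in both members.

Where does each path end? By the calculation, the reaction energy in electronic energy between the separate, relaxed molecules of the two sides at ωB97M-V/def2-TZVP//B3LYP-D3(BJ)/def2-SVP in the gas phase for the trifluoromethyl member, -49.8 kcal/mol, is lower than that for the methylthio member, -48.6 kcal/mol.

Does the C5-C9 distance at the transition state go along with the barrier here?

In this pair the lower barrier in electronic energy above the separated molecules at ωB97M-V/def2-TZVP//B3LYP-D3(BJ)/def2-SVP in the gas phase goes with the longer C5-C9 distance at the transition state.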